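Look at the ring of atoms in which the bonds change. In `Clc1ccc(/[CH:1]=[CH:6]/[CH2:8][O:3][CH:9]=[CH2:4])cc1` you can walk from C1 to C6, on to C8, then O3, C9 and C4: six atoms in a chain, with C1 and C4 as its two open ends. At the saddle point the reacting atoms form a ring of six, and its shape is a chair.

What has to happen for the product `Clc1ccc([C@H:1]([CH2:4][CH:9]=[O:3])[CH:6]=[CH2:8])cc1` to appear? C4-C1 forms. O3-C8 breaks. C9-O3 rises to a double bond, and you get the aldehyde. C8-C6 rises to a double bond, and you get the vinyl group. C4-C9 drops to a single bond. C6-C1 drops to a single bond. The chlorophenyl group stays on C1 throughout, and C1 becomes a stereocentre.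

Now the question you came for: how high is the barrier? And once you have a figure, a figure of what, counted from where, and by which method? You need a convention, and here it is: barriers are counted from the reactant at its lowest located minimum; unless something else is named they are given in electronic energy, in the gas phase, at ωB97M-V/def2-TZVP//B3LYP-D3(BJ)/def2-SVP.

On that footing the calculation finds a barrier in electronic energy above the reactant at its lowest located minimum at ωB97M-V/def2-TZVP//B3LYP-D3(BJ)/def2-SVP in the gas phase that comes to 33.6 kcal/mol.

Is that the only starting point? The path itself ends, on the reactant side, in a minimum of its own, and from there you get a barrier in electronic energy above the minimum at the reactant end of the path at ωB97M-V/def2-TZVP//B3LYP-D3(BJ)/def2-SVP in the gas phase that comes to 31.8 kcal/mol.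

What do other methods say of the very same geometries? Set side by side, the barrier in electronic energy above the reactant at its lowest located minimum in the gas phase, always with the saddle point and the minima on both sides as optimised at B3LYP-D3(BJ)/def2-SVP, comes to 28.3 kcal/mol at B3LYP-D3(BJ)/def2-SVP, 30.3 kcal/mol at B3LYP/6-31G(d), 35.2 kcal/mol at M06-2X/def2-TZVP, 35.7 kcal/mol at ωB97X-D/def2-SVP and 33.6 kcal/mol at ωB97M-V/def2-TZVP. You can also read these as shifts against the method that produced the geometry. For the other small-basis variant of the same functional, set against B3LYP-D3(BJ)/def2-SVP, B3LYP/6-31G(d)//B3LYP-D3(BJ)/def2-SVP raises the barrier, counted from the reactant at its lowest located minimum, by 2.0 kcal/mol, both in electronic energy in the gas phase (this shift includes the effect of dropping the dispersion correction). Next, set against B3LYP-D3(BJ)/def2-SVP, M06-2X/def2-TZVP//B3LYP-D3(BJ)/def2-SVP raises the barrier, counted from the reactant at its lowest located minimum, by 6.9 kcal/mol, both in electronic energy in the gas phase. And then, set against B3LYP-D3(BJ)/def2-SVP, ωB97X-D/def2-SVP//B3LYP-D3(BJ)/def2-SVP raises the barrier, counted from the reactant at its lowest located minimum, by 7.4 kcal/mol, both in electronic energy in the gas phase.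

What about a surrounding medium? Take toluene to begin with: going from the gas phase to a conductor-like polarizable continuum model of toluene at B3LYP-D3(BJ)/def2-SVP, in electronic energy, moves the barrier, counted from the reactant at its lowest located minimum, by 0.8 kcal/mol, which counts as about the same. With the second model of the same solvent, going from the gas phase to the SMD (solvation model based on density) continuum model of toluene at B3LYP-D3(BJ)/def2-SVP, in electronic energy, moves the barrier, counted from the reactant at its lowest located minimum, by 0.5 kcal/mol, which counts as about the same. Turn to acetonitrile, and going from the gas phase to a conductor-like polarizable continuum model of acetonitrile at B3LYP-D3(BJ)/def2-SVP, in electronic energy, lowers the barrier, counted from the reactant at its lowest located minimum, by 1.6 kcal/mol. With the second model of acetonitrile, going from the gas phase to the SMD (solvation model based on density) continuum model of acetonitrile at B3LYP-D3(BJ)/def2-SVP, in electronic energy, moves the barrier, counted from the reactant at its lowest located minimum, by 1.0 kcal/mol, which counts as about the same.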